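I start from the drawing: `C[C@H:1]1[O:7][C:3](=O)[CH2:2][CH:9]=[C:8]1c1ccc(Br)cc1>>C/[CH:1]=[C:8](\c1ccc(Br)cc1)[CH:9]=[CH2:2].O=[C:3]=[O:7]`. C1 carries a methyl group and a hydrogen, and it is bonded to the ring oxygen O7 and to C8. C8 carries the para-bromophenyl group and is double-bonded to C9. C3 is the carbonyl carbon of the ester group, with O7 on one side and the methylene carbon C2 on the other, and C2 is bonded to C9. The ring as drawn has six atoms. In the products that ring is gone: C2-C3 breaks and C1-O7 breaks. C8-C1 rises to a double bond, C2-C9 rises to a double bond, C9-C8 drops to a single bond, and O7-C3 rises to a double bond in the carbon dioxide that leaves.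

The step drawn here, read from left to right, is a retro-hetero-Diels-Alder loss of carbon dioxide from a 3,6-dihydro-2-pyranone to a diene.

What I want from the calculation is one number for how hard this loss is. How high is the barrier? In which kind of energy is it counted, and from which starting point? Does the figure move when the bare electronic energy gets its further terms, and which way?

To fix the ground, unless something else is named, an energy here is an electronic energy at ωB97M-V/def2-TZVP on geometries from B3LYP-D3(BJ)/def2-SVP in the gas phase, and a barrier is counted from the reactant at its lowest located minimum. On that footing the step faces a 42.5 kcal/mol barrier in electronic energy above the reactant at its lowest located minimum at ωB97M-V/def2-TZVP//B3LYP-D3(BJ)/def2-SVP in the gas phase.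

Vibrations come next. Zero-point energy is the vibrational energy that a molecule keeps even in its lowest state. Once that term is included, the saddle point stands behind a 39.9 kcal/mol barrier in electronic energy with zero-point energy above the reactant at its lowest located minimum at ωB97M-V/def2-TZVP//B3LYP-D3(BJ)/def2-SVP in the gas phase. Seen as a shift, going from electronic energy to electronic energy with zero-point energy at B3LYP-D3(BJ)/def2-SVP in the gas phase lowers the barrier, counted from the reactant at its lowest located minimum, by 2.7 kcal/mol.

Enthalpy is the next kind along, and there the step has a 40.1 kcal/mol barrier in enthalpy above the reactant at its lowest located minimum at ωB97M-V/def2-TZVP//B3LYP-D3(BJ)/def2-SVP in the gas phase. As a shift, going from electronic energy to enthalpy at B3LYP-D3(BJ)/def2-SVP in the gas phase lowers the barrier, counted from the reactant at its lowest located minimum, by 2.4 kcal/mol.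

Free energy comes after that, and the harmonic treatment gives a 39.9 kcal/mol barrier in free energy (harmonic, 1 atm) above the reactant at its lowest located minimum at ωB97M-V/def2-TZVP//B3LYP-D3(BJ)/def2-SVP in the gas phase. For that kind, going from electronic energy to free energy (harmonic, 1 atm) at B3LYP-D3(BJ)/def2-SVP in the gas phase lowers the barrier, counted from the reactant at its lowest located minimum, by 2.6 kcal/mol.

A separate treatment of the low modes brings us to a 39.7 kcal/mol barrier in free energy (low modes after Grimme, 1 atm) above the reactant at its lowest located minimum at ωB97M-V/def2-TZVP//B3LYP-D3(BJ)/def2-SVP in the gas phase. Here too there is a shift: going from electronic energy to free energy (low modes after Grimme, 1 atm) at B3LYP-D3(BJ)/def2-SVP in the gas phase lowers the barrier, counted from the reactant at its lowest located minimum, by 2.8 kcal/mol.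

The last switch is the standard state, and it leaves a 39.9 kcal/mol barrier in free energy (harmonic, 1 M) above the reactant at its lowest located minimum at ωB97M-V/def2-TZVP//B3LYP-D3(BJ)/def2-SVP in the gas phase. With the low modes treated separately, the same switch gives a 39.7 kcal/mol barrier in free energy (low modes after Grimme, 1 M) above the reactant at its lowest located minimum at ωB97M-V/def2-TZVP//B3LYP-D3(BJ)/def2-SVP in the gas phase.

One question is still open, the starting point of the count. The minimum at the reactant end of the path is a starting point of its own. Taking it as the zero, the calculation has a 42.5 kcal/mol barrier in electronic energy above the minimum at the reactant end of the path at ωB97M-V/def2-TZVP//B3LYP-D3(BJ)/def2-SVP in the gas phase.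

Where does the step lead? The step ends with a reaction energy in electronic energy between the minima at the two ends of the path at B3LYP-D3(BJ)/def2-SVP in the gas phase that comes to 1.3 kcal/mol. It also carries a reaction energy in electronic energy between the minima at the two ends of the path at ωB97M-V/def2-TZVP//B3LYP-D3(BJ)/def2-SVP in the gas phase that comes to 2.4 kcal/mol.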